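`O=C(c1ccco1)[N:9]=[S@:4](c1ccccc1)[CH2:5][CH3:6]`

The bonds to track are H6-N9, H6-C6 and C5-S4, all in this step as drawn: `O=C(c1ccco1)[N:9]=[S@:4](c1ccccc1)[CH2:5][CH3:6]>>[CH2:6]=[CH2:5].O=C(c1ccco1)[NH:9][S:4]c1ccccc1`. As drawn, from left to right, this step is a syn elimination of a sulfilimine over five centres, the nitrogen taking the beta hydrogen, giving an alkene and a sulfenamide.

Left side: one molecule, the sulfilimine `[CH3:6][CH2:5][S@:4](=[N:9]C(=O)c1ccco1)c1ccccc1`. S4 carries three groups: a phenyl ring, an ethyl group through C5, and N9 through a bond drawn double. S4 is also the stereocentre of the drawing, marked with a defined configuration. N9 has no hydrogen on this side; its other partner is a carbonyl carbon, and that carbonyl sits on a furan ring, at the ring carbon next to the ring oxygen. In the ethyl group, C5 is the methylene bonded to S4 and C6 is the methyl carbon, one of whose three hydrogens is named H6.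

Right side: two molecules. One is ethene, `[CH2:6]=[CH2:5]`, made of C5 and C6 with two hydrogens each. The other is the sulfenamide `O=C([NH:9][S:4]c1ccccc1)c1ccco1`, where S4 has two partners, the phenyl ring and N9, and carries no stereo mark. N9 has three partners here: S4, the carbonyl carbon and the former H6.

New on the product side is H6-N9. Gone are H6-C6 and C5-S4. H6 passes from C6 to N9. C6-C5 rises to a double bond. The sulfur-nitrogen link, drawn double on the left, is drawn single on the right.

Reaction energies are differences between the separate, relaxed molecules of the two sides; only the level of the energy changes: the geometries are those of B3LYP-D3(BJ)/def2-SVP; all energies are electronic energies in the gas phase. At B3LYP-D3(BJ)/def2-SVP this step's reaction energy is -1.7 kcal/mol; at B3LYP-D3(BJ)/def2-TZVP it is 1.3 kcal/mol; the shift is +3.0 kcal/mol; the reaction energy's sign turns between the two levels. Within the class, over 39 counted steps, the shift has a median of +3.2 kcal/mol, eight of ten from +2.1 kcal/mol to +4.9 kcal/mol; among those counted, this step lies inside that span. For a further step in this class, the class's rule gives its reaction energy at B3LYP-D3(BJ)/def2-TZVP as the one at B3LYP-D3(BJ)/def2-SVP plus 3.2 kcal/mol; the margin is 1.7 kcal/mol, as far as that span reaches from the median; what the margin covers is the shift's spread among the counted steps, not the error of either level. For this step the rule yields -1.7 kcal/mol plus 3.2 kcal/mol, that is 1.5 kcal/mol; at B3LYP-D3(BJ)/def2-TZVP the calculation gives 1.3 kcal/mol, 0.2 kcal/mol away, inside the margin.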